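The forecaster thought of charge before anything else on seeing the structures: a sulfur with a positive charge set beside a carbon with a negative one.

The step as drawn is `C[S@+:3]([CH2:1][CH:6]=[CH2:4])[CH-:5]Cc1ccccc1>>C[S:3][C@@H:5](Cc1ccccc1)[CH2:4][CH:6]=[CH2:1]`. As drawn, from left to right, this step is a [2,3]-sigmatropic rearrangement of an allylic sulfonium or ammonium ylide. In the reactant, S3 carries a methyl group, the allyl chain through C1, and the anionic carbon C5. That carbon also holds one hydrogen and a benzyl group. The allyl chain runs from the methylene C1 through C6 to the terminal methylene C4. In the drawn product, C5 is bonded to S3, to the benzyl group and to C4, and the chain now ends in C1. The product carries no formal charge. C4-C5 forms and C1-S3 breaks. C6-C1 rises to a double bond and C4-C6 drops to a single bond. The reacting atoms C5, S3, C1, C6 and C4 form a ring of five atoms at the transition state.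

What would the forecaster make of this? The forecaster reasoned that a reactant with separated charges should give way readily to a neutral sulfide with a new carbon-carbon bond. It thought the benzyl group on C5 would lower the energy of the reactant somewhat. It judged that the charge separation would still weigh heavier than that group. The forecaster concluded that the groups present should make the climb easy.

Where on the path should the transition state lie? The forecaster argued that the charges should begin to cancel as soon as C4 starts to approach C5. It concluded that the transition state should come early. The forecaster reasoned that the forming C4-C5 should then still be long; it reasoned that C1-S3 should be stretched beyond its normal length.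

How high is the climb? What follows is electronic energy at ωB97X-D/def2-TZVP on geometries from B3LYP-D3(BJ)/def2-SVP in the gas phase, with each barrier counted from the reactant at its lowest located minimum, wherever nothing else is named. The calculation gives an 8.5 kcal/mol barrier above the reactant at its lowest located minimum, in electronic energy at ωB97X-D/def2-TZVP//B3LYP-D3(BJ)/def2-SVP in the gas phase. The blind forecast of 12.0 kcal/mol for the barrier in electronic energy above the reactant at its lowest located minimum at ωB97X-D/def2-TZVP//B3LYP-D3(BJ)/def2-SVP in the gas phase lies 3.5 kcal/mol over the calculated value. The step as a whole comes to a reaction energy of -53.9 kcal/mol between the reactant and the product, each at its lowest located minimum, in electronic energy at ωB97X-D/def2-TZVP//B3LYP-D3(BJ)/def2-SVP in the gas phase.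

Which distances does the transition state have? The bond that breaks has C1-S3 measuring 1.99 Å at the reactant end of the path, and the optimised structure of the transition state has C1-S3 measuring 2.25 Å at the transition state. The forecast of 2.30 Å for C1-S3 is 0.05 Å longer than the calculated value and counts as a hit.

Across the ring stands the bond that forms. It has C4-C5 measuring 1.54 Å at the product end of the path, and the transition state has C4-C5 measuring 3.04 Å at the transition state. The forecast of 2.45 Å for C4-C5 is 0.59 Å shorter than the calculated value.

What motion carries the system across? The transition state has a single imaginary frequency of 121i cm-1. Of the stretching of the two forming and breaking bonds in the imaginary mode, C4-C5 makes up 69%.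

How do the charges on the two atoms of the ylide stand? Charges are IAO charges and bond orders are Wiberg bond orders in the IAO basis, at B3LYP-D3(BJ)/def2-SVP. S3 has 0.69 e on S3 at the reactant end of the path, and the transition state gives it 0.58 e on S3 at the transition state. C5 has -0.60 e on C5 at the reactant end of the path, and the transition state gives it -0.49 e on C5 at the transition state.

How far have the bonds come? The allyl chain shows a C6-C1 bond order of 1.24 and a C4-C6 bond order of 1.76, and the link from sulfur to the anionic carbon shows an S3-C5 bond order of 1.36. The two bonds that form and break show a C4-C5 bond order of 0.15 and a C1-S3 bond order of 0.42. As for progress along the path, C4-C5 has made 11% of its change in bond order, and C1-S3 has made 36% of its change in bond order. At the transition state, C1-S3 is further along than C4-C5. On average the two forming and breaking bonds stand at 23% of their change in bond order at the transition state. The blind forecast that the transition state would be early holds: this is an early transition state.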